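In `[N-:3]=[N+:1]=[O:9].COC(OC)[C:5]#[C:2]C>>COC(OC)[c:5]1[n:3][n:1][o:9][c:2]1C` the bonds to be made are O9-C2 and N3-C5, and what has to give way is the multiple bonding in O9-N1 and C2-C5.

As drawn, from left to right, this step is a 1,3-dipolar cycloaddition of nitrous oxide to an alkyne.

The left side holds two separate molecules. In `[N-:3]=[N+:1]=[O:9]` the three atoms form a chain with N1 at its centre, drawn with a double bond to each end, a negative formal charge on N3 and a positive formal charge on N1. The second molecule, `C[C:2]#[C:5]C(OC)OC`, is the alkyne, with C2 and C5 as the carbons of its triple bond. C5 carries the dimethoxymethyl group, and C2 carries the methyl group. The right side holds one molecule, `COC(OC)[c:5]1[n:3][n:1][o:9][c:2]1C`, a five-membered ring whose atoms run C5, N3, N1, O9, C2, with no formal charge anywhere in the drawing. The oxygen end of the chain is now bonded to the methyl-bearing carbon, and the nitrogen end to the carbon with the dimethoxymethyl group. Written with localised bonds, the ring has a double bond at C2-C5, which was the triple bond of the alkyne. In that same writing, O9-N1 drops to a single bond. Each atom pair bonded on the left remains bonded on the right.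

In this class two molecules become one; a reaction energy here is the product side's energy less the reactant side's, taken between the separate, relaxed molecules of the two sides; geometries, harmonic frequencies and energies are all computed at B3LYP-D3(BJ)/def2-SVP in the gas phase.

For this step the calculation gives a reaction energy of -47.3 kcal/mol in electronic energy and of -43.9 kcal/mol with zero-point energy: its correction is +3.4 kcal/mol.

Zero-point energy is what vibrations hold even at absolute zero, and the correction is its change from the reactant side to the product side; where two molecules join, part of their translation and rotation turns into new vibrations, which add to the product side's zero-point energy.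

Class aside, over 30,156 computed steps in which two molecules become one, none larger than 28 non-hydrogen atoms, the correction has a median of +4.5 kcal/mol, and four in five lie between +3.4 kcal/mol and +5.6 kcal/mol; for a step whose class is not counted, that gives the rule by the count of molecules: electronic reaction energy plus 4.5 kcal/mol, margin 1.1 kcal/mol. That count is mostly of cycloadditions, though, and a whole class of any kind can lie outside its margin.

In this one class 119 steps are counted: median correction +3.6 kcal/mol, four fifths of them between +3.3 kcal/mol and +3.8 kcal/mol; the step told here stands inside that range.

The class's rule gives a further step's reaction energy with zero-point energy as its electronic reaction energy plus 3.6 kcal/mol, and its margin is 0.3 kcal/mol (how far that range reaches from its median: at least four in five of the counted steps stay within that margin); the two margins come from how far the corrections scatter; the error of the level itself is in neither.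

On this step, by the count of molecules alone, -47.3 kcal/mol plus 4.5 kcal/mol gives -42.8 kcal/mol, which lies 1.1 kcal/mol from the computed -43.9 kcal/mol: inside the count's margin of 1.1 kcal/mol.

The class's rule on this step: -47.3 kcal/mol plus 3.6 kcal/mol gives -43.7 kcal/mol, which lies 0.2 kcal/mol from the computed -43.9 kcal/mol, inside the class's margin of 0.3 kcal/mol; on this step the class's rule is the closer of the two.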